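In `C[c:4]1[n:6][cH:8][cH:7][n:10][n:9]1.C/[CH:5]=[CH:2]/C=O>>C[C@@:4]12[N:6]=[CH:8][C@@H:7]([N:10]=[N:9]1)[C@H:2](C=O)[C@H:5]2C`, a methyl group sits on C4 of the triazine ring, and that carbon stands between two ring nitrogens, N6 and N9. Across the ring lies C7, which carries one hydrogen and has N10 and C8 as neighbours; C8 carries one hydrogen as well. N9 and N10 are bonded to each other, whereas N6 stands between C4 and C8. The partner `C/[CH:5]=[CH:2]/C=O` has one carbon-carbon double bond, C5-C2, with a methyl group on C5 and a formyl group on C2, and these two groups stand trans across that bond as drawn. The formyl group appears unchanged in the product `C[C@@H]1[C@@H](C=O)[C@H]2C=N[C@]1(C)N=N2`.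

That product shows which atoms meet. C4 is bonded to C5, and C7 is bonded to C2, so the two methyl-bearing carbons become neighbours and the formyl-bearing carbon ends up next to C7. Two bonds form, C4-C5 and C7-C2, and no bond breaks. All six atoms of the triazine ring stay connected, and C4 and C7 become the bridgeheads of a bicyclic product with three bridges: N6 and C8, N9 and N10, and C5 and C2. The product has double bonds at N6-C8 and N9-N10, and four single bonds at each of C4 and C7. C4, C7, C2 and C5 are all stereocentres in the product as drawn.

No structure was relaxed in a solvent: each number there rests on single points at the gas-phase geometries and is set against the gas phase; energies are electronic, at B3LYP-D3(BJ)/def2-SVP, the barrier counted from the complex of the two partners; 0.5 kcal/mol or less counts as about the same. The saddle point in question is the one that joins C4 to C5 and C7 to C2. The calculation gives this step a barrier of 27.6 kcal/mol in the gas phase. For acetonitrile, the conductor-like model lowers the barrier by 0.2 kcal/mol; SMD raises it by 0.3 kcal/mol: both count as about the same as in the gas phase. For toluene, the conductor-like model lowers the barrier by 0.1 kcal/mol; SMD raises it by 1.1 kcal/mol: the first counts as about the same as in the gas phase. Between the two solvents in the conductor-like model the barrier differs by 0.1 kcal/mol, which counts as about the same. Charges are IAO charges. The labelled atoms are, as drawn, the ring atoms C4, N6, C8, C7, N10 and N9 of the triazine and the alkene carbons C5 and C2; at them C4-C5 and C7-C2 form, C4-N9, C4-N6, N10-C7, C8-C7 and C5-C2 drop to single bonds, and N9-N10 and N6-C8 rise to double bonds. At the transition state the labelled atoms bear about as much charge, signs aside, as at the reactant end of the path. Of every 100 steps computed alike whose labelled atoms bear about as much charge, signs aside, at the transition state, acetonitrile in the conductor-like model lowers the barrier in 51, leaves it about the same in 33 and raises it in 16: this step is one of the 33 with about the same barrier; in SMD acetonitrile leaves this step's barrier about the same.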